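Look at the step as drawn, `c1ccc(/[CH:6]=[CH:5]/[CH2:7][SiH3:2])nc1>>c1ccc([C@H:6]([SiH3:2])[CH:5]=[CH2:7])nc1`: Si2-C6 forms and Si2-C7 breaks. As drawn, from left to right, this step is a 1,3-silyl shift of an allylsilane. On the left the silyl group sits on C7, the methylene end of the chain, and C6 is the carbon that carries the pyridine ring. On the right Si2 is bonded to C6, and C7 is the end carbon of a new double bond. The double bond has moved as well: C7-C5 rises to a double bond and C5-C6 drops to a single bond. So the silyl group travels from one end of the three-carbon unit C7, C5, C6 to the other. The ring is drawn the same on both sides. In the product C6 carries four different groups: a hydrogen, the silyl group, the ring and the vinyl group.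

A chemist planning around this shift has three plain questions. How high is the climb from the allylsilane to the saddle point? How much does that figure move when the same structures are handed to another method? And where does the step end up, above or below the starting material?

A barrier is only a useful number once you know how it was counted. Here, the level is ωB97M-V/def2-TZVP//B3LYP-D3(BJ)/def2-SVP in the gas phase and the energies are given in electronic energy, unless something else is named; a barrier is counted from the reactant at its lowest located minimum. The climb from `[SiH3]C/C=C/c1ccccn1` comes out as a 44.5 kcal/mol barrier in electronic energy above the reactant at its lowest located minimum at ωB97M-V/def2-TZVP//B3LYP-D3(BJ)/def2-SVP in the gas phase.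

Other methods put other figures on the same saddle point, and with the saddle point and the minima on both sides kept as optimised at B3LYP-D3(BJ)/def2-SVP, the barrier in electronic energy above the reactant at its lowest located minimum in the gas phase comes to 45.2 kcal/mol at B3LYP-D3(BJ)/def2-SVP, 47.4 kcal/mol at B3LYP/6-31G(d), 46.9 kcal/mol at ωB97X-D/def2-SVP, 45.4 kcal/mol at ωB97X-D/def2-TZVP and 44.5 kcal/mol at ωB97M-V/def2-TZVP. Any of these can also be quoted as a shift from the method that made the geometries. Set against B3LYP-D3(BJ)/def2-SVP, B3LYP/6-31G(d)//B3LYP-D3(BJ)/def2-SVP raises the barrier, counted from the reactant at its lowest located minimum, by 2.2 kcal/mol, both in electronic energy in the gas phase. Next, set against B3LYP-D3(BJ)/def2-SVP, ωB97X-D/def2-SVP//B3LYP-D3(BJ)/def2-SVP raises the barrier, counted from the reactant at its lowest located minimum, by 1.7 kcal/mol, both in electronic energy in the gas phase. Then, set against B3LYP-D3(BJ)/def2-SVP, ωB97X-D/def2-TZVP//B3LYP-D3(BJ)/def2-SVP moves the barrier, counted from the reactant at its lowest located minimum, by 0.2 kcal/mol, which counts as about the same, both in electronic energy in the gas phase.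

That leaves the question of where the step ends up, with the silyl group beside the ring. The step has a 6.0 kcal/mol reaction energy in electronic energy between the minima at the two ends of the path at B3LYP-D3(BJ)/def2-SVP in the gas phase. It has a 4.1 kcal/mol reaction energy in electronic energy between the minima at the two ends of the path at ωB97M-V/def2-TZVP//B3LYP-D3(BJ)/def2-SVP in the gas phase.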